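How high is the barrier of this step, and does the number change from one level of theory to another?

Start with the bonds in `Fc1c(F)c(F)c(C[C:7]#[CH:8])c(F)c1F.C[S:5][OH:9]>>C[S@@:5]([C:7](Cc1c(F)c(F)c(F)c(F)c1F)=[CH2:8])=[O:9]`: C8-H9 and C7-S5 have to form, and O9-H9 has to break. As drawn, from left to right, this step is a syn addition of a sulfenic acid to an alkyne over five centres, giving the vinyl sulfoxide.

Now read the two sides atom by atom. On the left, S5 carries a methyl group and O9, and H9 is bonded to O9. The alkyne has C8 at its terminal end, with a hydrogen of its own, and C7 is joined to a methylene group that leads to a ring of six carbons bearing five fluorines. On the right, S5 still holds O9 and the methyl group and now also holds C7, and C8 now bears the former H9. C8-C7 is drawn triple on the left and double on the right, and S5-O9 goes from single to double. So H9 moves from O9 to C8, and S5 binds C7.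

The saddle point and the minima on both sides were optimised at B3LYP-D3(BJ)/def2-SVP in gas phase. Every other level here is a single point on those geometries. What height does the saddle point have at the geometry's own level? What do B3LYP/6-31G(d) and PBE0-D3(BJ)/def2-TZVP make of it? And how far apart do the numbers stand?

Unless something else is named, an energy here is an electronic energy at B3LYP-D3(BJ)/def2-SVP in the gas phase, and a barrier is counted from the separated molecules. The calculation finds a 4.2 kcal/mol barrier at B3LYP-D3(BJ)/def2-SVP in the gas phase, in electronic energy, above the separated molecules for this step. Now the single points, which leave the geometries untouched. The first of them shows a 12.5 kcal/mol barrier at B3LYP/6-31G(d)//B3LYP-D3(BJ)/def2-SVP in the gas phase, in electronic energy, above the separated molecules. The second shows a 3.7 kcal/mol barrier at PBE0-D3(BJ)/def2-TZVP//B3LYP-D3(BJ)/def2-SVP in the gas phase, in electronic energy, above the separated molecules.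

What about the two ends of the path, the separated reactants and the vinyl sulfoxide? Here the step has a reaction energy of -28.9 kcal/mol at B3LYP-D3(BJ)/def2-SVP in the gas phase, in electronic energy, between the separate, relaxed molecules of the two sides. The first single point carries a reaction energy of -25.5 kcal/mol at B3LYP/6-31G(d)//B3LYP-D3(BJ)/def2-SVP in the gas phase, in electronic energy, between the separate, relaxed molecules of the two sides. The second carries a reaction energy of -38.8 kcal/mol at PBE0-D3(BJ)/def2-TZVP//B3LYP-D3(BJ)/def2-SVP in the gas phase, in electronic energy, between the separate, relaxed molecules of the two sides.

How far does each single point stand from the geometry's own level in the barrier? For the first of them, from B3LYP-D3(BJ)/def2-SVP to B3LYP/6-31G(d)//B3LYP-D3(BJ)/def2-SVP the barrier, counted from the separated molecules, rises by 8.3 kcal/mol; both barriers are in electronic energy in the gas phase. For the second, from B3LYP-D3(BJ)/def2-SVP to PBE0-D3(BJ)/def2-TZVP//B3LYP-D3(BJ)/def2-SVP the barrier, counted from the separated molecules, moves by 0.5 kcal/mol, which counts as about the same; both barriers are in electronic energy in the gas phase. Outside that comparison, ωB97M-V/def2-TZVP, which benchmarks usually find more accurate, gives this step a barrier of 10.8 kcal/mol and a reaction energy of -32.6 kcal/mol on the same geometries.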